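The one bond that has to break in `C[Si](C)(C)O[C:4]1=[CH:7][C:6](=O)[C@H:1]1C#N>>C[Si](C)(C)O/[C:4]([CH:7]=[C:6]=O)=[CH:1]\C#N` is C6-C1, and no bond forms between atoms that start apart. Three other bonds change order as drawn: C4-C1 rises to a double bond, C6-C7 rises to a double bond, and C7-C4 drops to a single bond.

Reading the reactant: it is a cyclobutenone, a four-membered carbocycle with one ring double bond and a ring carbonyl. Walking round the ring, C1 carries a hydrogen and the cyano group, C4 carries the trimethylsilyloxy group, C7 carries a hydrogen, and C6 carries the carbonyl oxygen. C1 is also the one stereocentre as drawn.

Two curved arrows do the bookkeeping. The pair of C6-C1 goes into C4-C1, and the pair of the ring double bond C7-C4 goes into C6-C7. Nothing else has to happen: the cyano group stays on C1, the trimethylsilyloxy group stays on C4, and the carbonyl oxygen stays on C6.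

What does each carbon look like in the product? C1 has lost its bond to C6, so it has three neighbours and is a vinylic carbon, and its stereocentre is gone. C6 has two neighbours, C7 and the oxygen, and is the central carbon of a ketene. C7 keeps its hydrogen and now sits between C4 and C6 in a chain. C4 keeps three neighbours throughout. The product is an open chain: a cyano-bearing alkene joined through C7 to the ketene, with the silyl ether oxygen on C4. All of this belongs to one step, with one saddle point between the cyclobutenone and the ketene.

Energies are electronic, at B3LYP-D3(BJ)/def2-SVP; the barrier is counted from the minimum at the reactant end of the path; each number in a solvent rests on single points at the gas-phase geometries and is set against the gas phase; 0.5 kcal/mol or less counts as about the same. For this ring opening the calculation finds a barrier of 14.6 kcal/mol in the gas phase. Acetonitrile raises the barrier by 1.6 kcal/mol in the conductor-like model and raises it by 2.0 kcal/mol in SMD. Toluene raises the barrier by 0.9 kcal/mol in the conductor-like model and raises it by 1.2 kcal/mol in SMD. Acetonitrile leaves the barrier 0.7 kcal/mol above where toluene leaves it, both in the conductor-like model. Charges are IAO charges. The labelled atoms are the ring carbons C1, C4, C6 and C7 as drawn: C6-C1 breaks, C4-C1 rises to a double bond, C6-C7 rises to a double bond and C7-C4 drops to a single bond. At the transition state the labelled atoms bear 0.27 e more charge, signs aside, than at the reactant end of the path. In every 100 steps computed alike whose labelled atoms bear over 0.10 e more charge, signs aside, at the transition state, acetonitrile in the conductor-like model lowers the barrier in 64, raises it in 16 and leaves it about the same in 20: this step belongs to the 16 with the higher barrier; in SMD acetonitrile raises this step's barrier.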